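Take the reaction as drawn, `Br[C:6]#[N+:8][O-:1].CC(C)/[CH:3]=[CH:9]/C>>CC(C)[C@@H:3]1[O:1][N:8]=[C:6](Br)[C@H:9]1C`, and look at what sits on the reacting atoms. On the dipole, C6 carries the bromine and is joined to N8, which carries O1. On the alkene, C3 bears an isopropyl group and C9 bears a methyl group. As drawn, from left to right, this step is a 1,3-dipolar cycloaddition of a nitrile oxide to an alkene. Which bonds must form? Two bonds form, C6-C9 and O1-C3, while C9-C3 drops to a single bond and C6-N8 drops from a triple to a double bond. The product is a five-membered ring.

What would you expect for the barrier from the structures alone? The forecaster reasoned that the bromine would make the dipole a slightly better electrophile toward an alkyl-substituted alkene. It reasoned that alkyl groups on both alkene carbons would raise the barrier relative to a terminal alkene. For the reaction energy, the forecaster reasoned that two pi bonds would be traded for two new sigma bonds. It expected the dipole to lose its high-energy character and the new ring to keep a stabilizing carbon-nitrogen double bond. The forecaster expected a strongly exothermic step.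

Before any number, fix the convention: energies are given in electronic energy at ωB97M-V/def2-TZVP//B3LYP-D3(BJ)/def2-SVP in the gas phase and a barrier is counted from the separated molecules, unless something else is named. How high is the barrier, then? The calculation arrives at an 11.2 kcal/mol barrier at ωB97M-V/def2-TZVP//B3LYP-D3(BJ)/def2-SVP in the gas phase, in electronic energy, above the separated molecules. The blind forecast of 15.0 kcal/mol for the barrier in electronic energy above the separated molecules at ωB97M-V/def2-TZVP//B3LYP-D3(BJ)/def2-SVP in the gas phase came out 3.8 kcal/mol too high.

Now go through the kinds of energy, one at a time. Zero-point energy brings an 11.9 kcal/mol barrier at ωB97M-V/def2-TZVP//B3LYP-D3(BJ)/def2-SVP in the gas phase, in electronic energy with zero-point energy, above the separated molecules. Enthalpy brings an 11.2 kcal/mol barrier at ωB97M-V/def2-TZVP//B3LYP-D3(BJ)/def2-SVP in the gas phase, in enthalpy, above the separated molecules. With free energy you reach a 23.8 kcal/mol barrier at ωB97M-V/def2-TZVP//B3LYP-D3(BJ)/def2-SVP in the gas phase, in free energy (harmonic, 1 atm), above the separated molecules.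

What does the treatment of low modes after Grimme do? It places each vibration's entropy between that of a harmonic oscillator and that of a free rotor, closer to the rotor the softer the vibration. That treatment yields a 24.1 kcal/mol barrier at ωB97M-V/def2-TZVP//B3LYP-D3(BJ)/def2-SVP in the gas phase, in free energy (low modes after Grimme, 1 atm), above the separated molecules. Now change the standard state. The harmonic treatment comes to a 21.9 kcal/mol barrier at ωB97M-V/def2-TZVP//B3LYP-D3(BJ)/def2-SVP in the gas phase, in free energy (harmonic, 1 M), above the separated molecules. The Grimme treatment comes to a 22.2 kcal/mol barrier at ωB97M-V/def2-TZVP//B3LYP-D3(BJ)/def2-SVP in the gas phase, in free energy (low modes after Grimme, 1 M), above the separated molecules.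

From where do you count? Move the zero and you get a 15.6 kcal/mol barrier at ωB97M-V/def2-TZVP//B3LYP-D3(BJ)/def2-SVP in the gas phase, in electronic energy, above the complex of the two partners. In free energy the same zero gives an 18.2 kcal/mol barrier at ωB97M-V/def2-TZVP//B3LYP-D3(BJ)/def2-SVP in the gas phase, in free energy (harmonic, 1 atm), above the complex of the two partners.

How far apart do the two zeros lie? Counted from the complex of the two partners the barrier in electronic energy at B3LYP-D3(BJ)/def2-SVP in the gas phase is 6.3 kcal/mol higher than counted from the separated molecules. Keep basis-set superposition in mind: with a double-zeta basis, partners that sit close use each other's basis functions, so the complex and the saddle point both come out a few kcal/mol too low relative to the separated molecules.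

Where does the step lead? The path ends with a -55.9 kcal/mol reaction energy at ωB97M-V/def2-TZVP//B3LYP-D3(BJ)/def2-SVP in the gas phase, in electronic energy, between the minima at the two ends of the path. Beside it stands a -46.9 kcal/mol reaction energy at B3LYP-D3(BJ)/def2-SVP in the gas phase, in electronic energy, between the minima at the two ends of the path. The calculation also has a -60.3 kcal/mol reaction energy at ωB97M-V/def2-TZVP//B3LYP-D3(BJ)/def2-SVP in the gas phase, in electronic energy, between the separate, relaxed molecules of the two sides. The blind forecast of -42.0 kcal/mol for the reaction energy in electronic energy between the separate, relaxed molecules of the two sides at ωB97M-V/def2-TZVP//B3LYP-D3(BJ)/def2-SVP in the gas phase came out 18.3 kcal/mol too high.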